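`C[Si](C)(C)Cc1ccc[n:9][c:4]1[N:1]=[N+:8]=[N-:6]>>C[Si](C)(C)Cc1ccc[n:9]2[c:4]1[n:1][n:8][n:6]2`

`C[Si](C)(C)Oc1ccc[n:9][c:4]1[N:1]=[N+:8]=[N-:6]>>C[Si](C)(C)Oc1ccc[n:9]2[c:4]1[n:1][n:8][n:6]2`

Read from left to right, both reactions drawn here are of one class: each is an azide-tetrazole ring closure.

Single change between the two structures: the atom linking the trimethylsilyl unit to the ring is a methylene carbon in the (trimethylsilyl)methyl member and an oxygen in the trimethylsiloxy member. Every other atom is drawn the same in both. Each starting molecule is a pyridine with two neighbouring substituents. The azide chain runs N1, N8, N6, with N1 on C4, and C4 is the ring carbon bonded to the ring nitrogen N9. The changed group stands on the ring carbon on the other side of C4: it is on no reacting atom, but next to one, a single bond from C4. The reaction is the same in both members. The end nitrogen N6 bonds to the ring nitrogen N9, so N9-N6 forms, and no bond breaks as drawn. C4-N1 gains double-bond character. The formal charges drawn on N8 and N6 are absent from the products. Each product is neutral and bicyclic: a five-membered tetrazole ring fused to the six-membered ring, with the silicon-bearing group in its original position.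

A barrier means, for both members, the height above the reactant at its lowest located minimum; the energies at both levels rest on the geometries optimised at B3LYP-D3(BJ)/def2-SVP; at 1.0 kcal/mol or less a gap counts as too close to call; the kind of energy and the medium stay the same throughout: electronic energy, in the gas phase.

The (trimethylsilyl)methyl member comes to a barrier of 20.6 kcal/mol at B3LYP/def2-SVP, the trimethylsiloxy member to one of 18.3 kcal/mol; the gap is 2.3 kcal/mol, and the lower barrier is the trimethylsiloxy member's.

At B3LYP-D3(BJ)/def2-SVP one finds a barrier of 20.0 kcal/mol for the (trimethylsilyl)methyl member and of 18.0 kcal/mol for the trimethylsiloxy member; between the two lies a gap of 2.0 kcal/mol, the trimethylsiloxy member being the lower.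

The change from B3LYP/def2-SVP to B3LYP-D3(BJ)/def2-SVP moves the (trimethylsilyl)methyl member's barrier by -0.6 kcal/mol and the trimethylsiloxy member's by -0.3 kcal/mol; the gap, the trimethylsiloxy member's barrier less the (trimethylsilyl)methyl member's, goes from -2.3 kcal/mol to -2.0 kcal/mol: a move of 0.3 kcal/mol.

Across 424 counted pairs of 368 reactions in this class, the same change of level moves a barrier by 0.6 kcal/mol in the median and a pair's gap by 0.1 kcal/mol, sizes without sign; eight of ten gaps move by 0.1 kcal/mol or less; 86 of the pairs have a gap that is called at B3LYP/def2-SVP: at B3LYP-D3(BJ)/def2-SVP the order is kept in 79 of these, turned round in none and too close to call in 7; the count takes in this pair too.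

With a further pair of the class in view, the gap at B3LYP/def2-SVP carries over to B3LYP-D3(BJ)/def2-SVP as it is, within 0.1 kcal/mol in eight cases of ten; a single barrier is another matter: its median move, 0.6 kcal/mol, is at least twice the gap's, 0.1 kcal/mol; how true either level is lies outside these numbers.

With 0.3 kcal/mol, the move of this pair's gap lies beyond the allowance of 0.1 kcal/mol; the order of the two holds, with the trimethylsiloxy member the lower at B3LYP/def2-SVP as at B3LYP-D3(BJ)/def2-SVP.

How often such an estimate holds was counted on some computed cases of the class; for further cases it may hold less often.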